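`Cc1ccc([C:3]2=[CH:6][CH:9]=[CH:7][C@H:5]2[SiH3:1])cc1>>Cc1ccc([C@:3]2([SiH3:1])[CH:6]=[CH:9][CH:7]=[CH:5]2)cc1`

`F[C:3]1=[CH:6][CH:9]=[CH:7][C@H:5]1[SiH3:1]>>F[C@:3]1([SiH3:1])[CH:6]=[CH:9][CH:7]=[CH:5]1`

Read from left to right, both reactions drawn here are of one class: each is a [1,5]-sigmatropic shift of a silyl group around a cyclopentadiene ring.

The ring atoms and the migrating silyl group stay the same in the 4-methylphenyl member and the fluoro member. Each reactant is a cyclopentadiene whose five-membered carbon ring runs through C3, C6, C9, C7 and C5. Its one saturated ring atom, C5, carries a hydrogen and the silyl group, with silicon labelled Si1. C3 and C5 are directly bonded, and the silyl group passes between these adjacent ring atoms. In both reactions, the Si1-C3 bond forms and the Si1-C5 bond breaks. Within the ring, C3-C6 drops to a single bond and C9-C7 drops to a single bond; C5-C7 rises to a double bond and C6-C9 rises to a double bond. The one changed group stands on C3, the atom that gains the bond to silicon. In the 4-methylphenyl member it is a benzene ring with a methyl group opposite its point of attachment; in the fluoro member it is a fluorine atom. Each product is a cyclopentadiene in which C3 is the saturated ring atom, bearing both the silyl group and the changed group, and C5 carries a hydrogen as its one substituent.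

Each structure is the one optimised at B3LYP-D3(BJ)/def2-SVP, whatever the level of its energy; a gap is called only where it is larger than 1.0 kcal/mol; every barrier below is an electronic energy in the gas phase; the zero of both barriers is the reactant at its lowest located minimum.

At B3LYP-D3(BJ)/def2-SVP the barrier is 17.0 kcal/mol for the 4-methylphenyl member and 19.8 kcal/mol for the fluoro member; the 4-methylphenyl member's is the lower by 2.8 kcal/mol.

The barriers at B3LYP-D3(BJ)/def2-TZVP are 16.6 kcal/mol for the 4-methylphenyl member and 19.1 kcal/mol for the fluoro member; between the two lies a gap of 2.5 kcal/mol, the 4-methylphenyl member being the lower.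

The change from B3LYP-D3(BJ)/def2-SVP to B3LYP-D3(BJ)/def2-TZVP moves the 4-methylphenyl member's barrier by -0.4 kcal/mol and the fluoro member's by -0.7 kcal/mol; with its sign, as the fluoro member's barrier less the 4-methylphenyl member's, the gap reads +2.8 kcal/mol and then +2.5 kcal/mol: a move of 0.3 kcal/mol.

For the 132 pairs counted in this class, which 107 reactions make up, 0.4 kcal/mol is the median size of a barrier's move and 0.3 kcal/mol that of a gap's; eight of ten gaps move by 0.6 kcal/mol or less; of the 98 pairs whose gap is called at B3LYP-D3(BJ)/def2-SVP, the order at B3LYP-D3(BJ)/def2-TZVP is the same in 93, the reverse in none and too close to call in 5; this pair is among those counted.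

Turning to a further pair of the class, the gap at B3LYP-D3(BJ)/def2-SVP carries over to B3LYP-D3(BJ)/def2-TZVP as it is, within 0.6 kcal/mol in eight cases of ten; a barrier by itself moves by 0.4 kcal/mol in the median, more than a gap (0.3 kcal/mol) but less than twice as far; the 0.6 kcal/mol comes from the spread of the gaps' moves and says nothing of the error of either level.

This pair's own move of the gap, 0.3 kcal/mol, lies within the 0.6 kcal/mol that covers eight cases of ten; the pair's order holds: the 4-methylphenyl member has the lower barrier at B3LYP-D3(BJ)/def2-SVP and at B3LYP-D3(BJ)/def2-TZVP.

How often such an estimate holds was counted on some computed cases of the class; for further cases it may hold less often.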